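The drawing comes first: `[BH3-:8][NH3+:1].COc1ccccc1[C:7](C(F)F)=[O:9]>>[BH2:8][NH2:1].COc1ccccc1[C@@H:7](C(F)F)[OH:9]`. As drawn, from left to right, this step is a transfer of two hydrogens from an amine borane to a carbonyl group.

On the left, C7 of `COc1ccccc1[C:7](=[O:9])C(F)F` is a ketone carbon, double-bonded to O9 and with no hydrogen of its own. Its two other neighbours are a difluoromethyl group, whose carbon bears two fluorines and one hydrogen, and a benzene ring. The ring carbon next to the one bonded to C7 carries a methoxy group. In `[BH3-:8][NH3+:1]`, B8 and N1 are bonded to each other and each carries three hydrogens: H8 is one of those on B8, and H1 is one of those on N1. B8 is drawn with a formal minus charge and N1 with a formal plus charge.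

Going to the right, H8 passes from B8 to C7, and H1 passes from N1 to O9. B8-H8 and H1-N1 break, while H8-C7 and H1-O9 are the new bonds. C7-O9 drops to a single bond. The ketone becomes the alcohol `COc1ccccc1[C@H:7]([OH:9])C(F)F`, in which C7 holds four different groups: the former H8, the hydroxyl oxygen O9 with the former H1 on it, the difluoromethyl group and the ring. The drawing fixes one of the two mirror-image forms at this centre. The amine borane becomes `[BH2:8][NH2:1]`, with two hydrogens each on B8 and N1, both atoms drawn uncharged.

Reaction energies are differences between the separate, relaxed molecules of the two sides; the energies are electronic, in the gas phase; the geometries come from B3LYP-D3(BJ)/def2-SVP and stay the same at both levels. At M06-2X/def2-TZVP this step's reaction energy is -29.5 kcal/mol; at ωB97M-V/def2-TZVP it is -27.5 kcal/mol; that is a shift of +2.0 kcal/mol. Within the class, over 296 counted steps, the shift has a median of +2.3 kcal/mol, eight of ten from +2.0 kcal/mol to +2.7 kcal/mol; this step, one of those counted, lies at the lower end of that span. As to a further step of the class, its reaction energy at M06-2X/def2-TZVP plus 2.3 kcal/mol stands for the one at ωB97M-V/def2-TZVP, with a margin of 0.4 kcal/mol (how far that span reaches from its median); it is the shift's spread that the margin measures: how near either level comes to the true value is another matter. Worked on this step, -29.5 kcal/mol plus 2.3 kcal/mol makes -27.2 kcal/mol, against -27.5 kcal/mol at ωB97M-V/def2-TZVP, a gap of 0.3 kcal/mol, inside the margin.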